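`C=C/[CH:1]=[N+:7](/C)[CH2-:6].CC(=O)[C:2]#[CH:5]`

The question is what this step makes of its two molecules, at which labelled atoms, and what margin a further step of its class calls for. On the left side, C1 carries a vinyl group and one hydrogen, N7 carries a methyl group, C6 is a methylene end, C2 carries an acetyl group and C5 carries one hydrogen: `C=C/[CH:1]=[N+:7](/C)[CH2-:6].CC(=O)[C:2]#[CH:5]>>C=C[C@@H:1]1[N:7](C)[CH2:6][CH:5]=[C:2]1C(C)=O`. The step drawn here, read from left to right, is a 1,3-dipolar cycloaddition of an azomethine ylide to an alkyne.

Two molecules stand on the left. The azomethine ylide is an open chain through C1, N7 and C6, with a double bond C1-N7, a formal positive charge on N7 and a formal negative charge on C6. The alkyne has its triple bond C2-C5 at the chain end. One neutral molecule stands on the right, a ring of five atoms running N7, C1, C2, C5, C6. Two bonds form: C1-C2 and C6-C5. No bond breaks. C1-N7 drops to a single bond, and C2-C5 drops to a double bond. The formal charges on N7 and C6 are gone from the drawing. In the product C1 carries the vinyl group, one hydrogen, N7 and C2; it is a stereocentre, drawn as one configuration.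

All energies are electronic energies in the gas phase; the geometries come from B3LYP-D3(BJ)/def2-SVP and stay the same at both levels; reaction energies are differences between the separate, relaxed molecules of the two sides. For this step the calculation gives a reaction energy of -81.7 kcal/mol at B3LYP-D3(BJ)/def2-SVP and of -73.9 kcal/mol at B3LYP-D3(BJ)/def2-TZVP: the reaction energy shifts by +7.8 kcal/mol. Among the 482 steps counted for this class, the same change of level shifts the reaction energy by +7.2 kcal/mol in the median, by +5.8 kcal/mol to +8.2 kcal/mol in eight of ten; this step, one of those counted, lies inside that span. For a further step of this class, its reaction energy at B3LYP-D3(BJ)/def2-SVP plus 7.2 kcal/mol stands for the one at B3LYP-D3(BJ)/def2-TZVP, allowing 1.4 kcal/mol, that span's farthest reach from its median; such a margin covers the move from one level to the other and says nothing of the error left at the second. For this step the rule yields -81.7 kcal/mol plus 7.2 kcal/mol, that is -74.5 kcal/mol, where B3LYP-D3(BJ)/def2-TZVP gives -73.9 kcal/mol; the difference, 0.6 kcal/mol, is inside the margin. For steps of this kind the more reliable ωB97M-V/def2-TZVP puts the reaction energy about 11 kcal/mol lower than B3LYP-D3(BJ)/def2-TZVP does, which would make it about -85 kcal/mol for this step.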